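The bonds to be made in `O=[C:3]=[CH2:2].COC[C:7]#[CH:5]>>COC[C:7]1=[CH:5][C:3](=O)[CH2:2]1` are C2-C7 and C3-C5, and none has to be broken outright: C2-C3 drops to a single bond and C5-C7 drops from a triple to a double bond. The ketene `[CH2:2]=[C:3]=O` supplies two of the reacting carbons. C2 is its methylene carbon, with two hydrogens and one carbon neighbour, and C3 is its central carbon, bonded to C2 and to the oxygen. The alkyne `[CH:5]#[C:7]COC` supplies the other two. C5 is the terminal carbon and bears the one alkyne hydrogen, while C7 is the internal carbon and bears the methoxymethyl group. Read from the labels, the pairing joins the methylene carbon of the ketene to the substituted end of the triple bond, and the carbonyl carbon to the hydrogen-bearing end. C2 therefore ends with two carbon neighbours and keeps both its hydrogens. C3 keeps its oxygen and ends as a ketone carbon flanked by C2 and C5. C5 keeps its hydrogen, and C7 keeps its side chain. The product `COC[C:7]1=[CH:5][C:3](=O)[CH2:2]1` holds a four-membered ring. Going round that ring, C2 is bonded to C3, C3 to C5, C5 to C7 and C7 back to C2. Between these four carbons the reactants show one double bond and one triple bond, and the product shows one double bond and three single bonds. The ether oxygen and its methyl group take no part, since no bond at them changes. No hydrogen moves and no atom leaves, so the product holds every atom of both reactants. The whole change is drawn as one step, with one saddle point between the reactants and the product. How high is that saddle point? Energies are electronic, at B3LYP-D3(BJ)/def2-SVP; the barrier is counted from the complex of the two partners; each number in a solvent rests on single points at the gas-phase geometries and is set against the gas phase; 0.5 kcal/mol or less counts as about the same. For this step the calculation gives a barrier of 26.5 kcal/mol in the gas phase. In acetonitrile the conductor-like model lowers the barrier by 2.9 kcal/mol and SMD lowers it by 3.4 kcal/mol. In toluene the conductor-like model lowers the barrier by 1.5 kcal/mol and SMD lowers it by 2.4 kcal/mol. Of the two solvents in the conductor-like model, acetonitrile gives the lower barrier, by 1.4 kcal/mol. The charges are IAO charges. The labelled atoms are C2 and C3 of the ketene and C5 and C7 of the alkyne: at them C2-C7 and C3-C5 form, C2-C3 drops to a single bond and C5-C7 drops to a double bond. At the transition state the labelled atoms bear 0.25 e less charge, signs aside, than at the reactant end of the path. Take 100 steps computed alike whose labelled atoms bear over 0.10 e less charge, signs aside, at the transition state: acetonitrile in the conductor-like model lowers the barrier in 31 of them, leaves it about the same in 35 and raises it in 34; this step is among the 31 with the lower barrier; in SMD acetonitrile lowers this step's barrier.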